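What happens in `CC(C)[C:2]#[N+:7][O-:4].CS/[CH:1]=[CH:8]/C>>CS[C@@H:1]1[O:4][N:7]=[C:2](C(C)C)[C@H:8]1C`, and how high is the barrier of this step?

The ring in which the bonds change has five reacting atoms at the transition state: C2, N7, O4, C1 and C8. Let us walk round it, starting from the two partners on the left of the arrow.

Take the nitrile oxide `CC(C)[C:2]#[N+:7][O-:4]`. Its carbon C2 carries an isopropyl group and is drawn with a triple bond to N7. N7 bears a formal plus charge, and O4, bonded to N7, bears a formal minus charge. So this partner brings a chain of three atoms, C2, N7 and O4, with a carbon at one end and an oxygen at the other.

Then the alkene `C/[CH:8]=[CH:1]/SC`. Its double bond joins C1 and C8. C1 carries a methylthio group through the sulfur atom, C8 carries a methyl group, and each of the two carbons has one hydrogen. The two groups are drawn on opposite sides of the double bond. This partner brings two atoms, the ends of the double bond. Three atoms from one partner and two from the other make up the five of the ring.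

Now read the right of the arrow, `CS[C@@H:1]1[O:4][N:7]=[C:2](C(C)C)[C@H:8]1C`. C2 is bonded to C8 and O4 is bonded to C1, so the chain and the two alkene carbons have closed a ring of five atoms as drawn. The sulfur-bearing carbon C1 is the ring neighbour of O4, and the methyl-bearing carbon C8 is the ring neighbour of C2. The isopropyl group stays on C2, which now has a double bond to N7. The formal charges on N7 and O4 are gone, and C1 and C8 are both stereocentres as drawn.

Each number in a solvent rests on single points at the gas-phase geometries, in electronic energy at B3LYP-D3(BJ)/def2-SVP, and is set against the gas phase; the barrier is counted from the complex of the two partners; up to 0.5 kcal/mol counts as about the same.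

For this addition across C1 and C8, the calculation finds a barrier of 16.2 kcal/mol in the gas phase.

In the conductor-like model acetonitrile lowers the barrier by 0.4 kcal/mol and toluene lowers it by 0.2 kcal/mol: both count as about the same as in the gas phase.

In SMD acetonitrile lowers the barrier by 0.4 kcal/mol and toluene raises it by 0.2 kcal/mol: both count as about the same as in the gas phase.

Which of the two continuum models is used, the conductor-like one or SMD, moves the barrier by no more than 0.5 kcal/mol for either solvent.

The charges are IAO charges.

The labelled atoms are C2, N7 and O4 of the nitrile oxide and C1 and C8 of the alkene, and at them C2-C8 and O4-C1 form, C8-C1 drops to a single bond and C2-N7 drops to a double bond.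

The labelled atoms bear 0.14 e less charge, whatever its sign, at the transition state than at the reactant end of the path.

Take 100 steps computed alike whose labelled atoms bear over 0.10 e less charge, signs aside, at the transition state: acetonitrile in the conductor-like model lowers the barrier in 31 of them, leaves it about the same in 36 and raises it in 33; this step is among the 36 with about the same barrier; in SMD acetonitrile leaves this step's barrier about the same.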